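`O=C(C(F)(F)F)[C:8]#[N+:5][S-:6].CC[C:2]#[C:9]C(=O)OC`

Two new bonds have to be made here: C8-C9 forms between the nitrile carbon of one molecule and an alkyne carbon of the other, and S6-C2 forms between the terminal sulfur and the second alkyne carbon. No atoms joined in the reactants are parted; C8-N5 and C9-C2, each drawn as a triple bond in its reactant, appear in the product as bonds of a ring. The whole change, with labels on the reacting atoms, is `O=C(C(F)(F)F)[C:8]#[N+:5][S-:6].CC[C:2]#[C:9]C(=O)OC>>CC[c:2]1[s:6][n:5][c:8](C(=O)C(F)(F)F)[c:9]1C(=O)OC`.

The first reactant, `O=C(C#[N+][S-])C(F)(F)F`, labelled `O=C(C(F)(F)F)[C:8]#[N+:5][S-:6]`, is a nitrile sulfide: a chain of three atoms, C8, N5 and S6, with a formal positive charge on N5 and a formal negative charge on S6. S6 is terminal and carries no substituent. C8 carries a trifluoroacetyl group, attached through its carbonyl carbon, and the trifluoromethyl group stands on that carbonyl carbon.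

The second reactant, `CCC#CC(=O)OC`, labelled `CC[C:2]#[C:9]C(=O)OC`, is an internal alkyne and a methyl ester. C9 carries the ester group through its carbonyl carbon, and C2, the beta carbon of this alkynoate, carries an ethyl group. Neither alkyne carbon bears a hydrogen.

The product, `CCc1snc(C(=O)C(F)(F)F)c1C(=O)OC`, labelled `CC[c:2]1[s:6][n:5][c:8](C(=O)C(F)(F)F)[c:9]1C(=O)OC`, is an isothiazole, a five-membered ring with sulfur and nitrogen as neighbours. Around the ring the atoms run S6, N5, C8, C9, C2, and back to S6. Every substituent stays on its original atom. The ethyl group on C2 stands beside the ring sulfur, the trifluoroacetyl group on C8 stands beside the ring nitrogen, and the ester group on C9 lies between them, on the middle one of the three ring carbons.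

For this reaction's class there is a card, counted over 39 reactions that we computed ourselves; as drawn, each is a 1,3-dipolar cycloaddition of a nitrile sulfide to an alkyne, and each has a path that joins its two ends; all of them pair a nitrile sulfide with an internal alkyne, and vary in the group on the nitrile sulfide's carbon and in the group on the beta carbon of the alkynoate. A barrier counts from the separated molecules; all energies are electronic, at ωB97M-V/def2-TZVP//B3LYP-D3(BJ)/def2-SVP in the gas phase. The card's barriers have a median of 5.6 kcal/mol; eight of ten lie between 2.6 kcal/mol and 9.3 kcal/mol. Tried on its own members, each left out in turn, the median of the others misses the calculated barrier by 2.5 kcal/mol on the mean; 44% of these estimates lie within two kcal/mol. Left out in its turn, this reaction is given 5.5 kcal/mol. The calculation gives a barrier of 6.2 kcal/mol. This barrier lies inside the span in which eight of ten of the card's barriers lie. The estimate missed by 0.7 kcal/mol, too low; that is smaller than the card's mean error of 2.5 kcal/mol. At the saddle point, for C8-C9 the card's middle eight tenths run from 2.30 Å to 2.51 Å, the card's estimate is 2.42 Å, the calculated length 2.30 Å; for S6-C2 the card's middle eight tenths run from 2.61 Å to 2.88 Å, the card's estimate is 2.70 Å, the calculated length 2.91 Å. The saddle point is early, judged by how far the bond changes have come.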